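The forecaster had the two drawn molecules, the list of bonds that change and the question put to it. It had no geometry, no energy and no orbital from any calculation.

What do the structures show? Partner A is `N#C[C:7]#[N+:2][O-:3]`, which bears N2, O3 and C7, and partner B is `C/[CH:9]=[CH:6]\OC`, which bears C6 and C9. In partner A the carbon C7 carries a cyano group and is followed by N2 and O3. In partner B the carbon C6 carries the methoxy group and C9 carries a methyl group. The bond C7-C6 forms and the bond O3-C9 forms, so a ring of five atoms closes, as drawn in the product `CO[C@@H:6]1[C:7](C#N)=[N:2][O:3][C@@H:9]1C`. The bond C6-C9 drops to a single bond, and the bond C7-N2 drops from a triple to a double bond.

How long would the new bonds be at the saddle point? The forecaster reasoned that C9 should be the nucleophilic end of partner B and that C7 should be the electrophilic site of partner A. It reasoned that the pairing at hand runs against this polarity, so the two new bonds should differ less than in the opposite pairing. The forecaster thought that the oxygen end would be the poorer bond former at long range, so the carbon-carbon distance was expected to be somewhat the shorter of the two.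

How high would the barrier be? The forecaster argued that the cyano group should bring down the acceptor orbital of partner A and that the methoxy group should push up the donor orbital of partner B. It expected the unfavourable pairing and the methyl group on C9 to add something to the cost.

Where on the path would the saddle point lie? The forecaster reasoned that two sigma bonds made at the expense of pi bonds should release much energy, so the transition state should come early.

Now the calculation, beginning with the geometry. The optimised saddle point has a single imaginary frequency of 369i cm-1, and its reacting atoms form a ring of five atoms. In it one finds C7-C6 at 2.31 Å at the transition state. On this carbon-carbon distance, the forecast of 2.20 Å for C7-C6 is 0.11 Å shorter than the calculated value and counts as a hit. The other new contact is O3-C9 at 2.32 Å. The forecast of 2.35 Å for O3-C9 is 0.03 Å longer than the calculated value and counts as a hit.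

What do the orbitals of the two partners look like? In the calculation, the gap from the HOMO of partner A to the LUMO of partner B at B3LYP-D3(BJ)/def2-SVP, 9.3 eV, is larger than the gap from the HOMO of partner B to the LUMO of partner A at B3LYP-D3(BJ)/def2-SVP, 3.5 eV. As to the flow of charge, by bond order is meant the Wiberg bond order in the IAO basis, by charge the IAO charge, at B3LYP-D3(BJ)/def2-SVP. With that convention, partner A has taken up 0.19 e of charge at the transition state.

What does it cost to bring the partners into the shape of the saddle point? For the energies, barriers are counted from the complex of the two partners; unless something else is named they are given in electronic energy, in the gas phase, at ωB97M-V/def2-TZVP//B3LYP-D3(BJ)/def2-SVP. Bending the two molecules is unequal work: the electronic distortion energy of partner B at B3LYP-D3(BJ)/def2-SVP in the gas phase, 5.2 kcal/mol, is smaller than that of partner A, 22.6 kcal/mol. Against this stands an electronic interaction energy of -18.3 kcal/mol between the two distorted partners at the transition state at B3LYP-D3(BJ)/def2-SVP in the gas phase.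

How high is the barrier? The choice of functional matters here, and the computed values include a barrier in electronic energy above the complex of the two partners at B3LYP-D3(BJ)/def2-SVP in the gas phase that comes to 17.0 kcal/mol and a barrier in electronic energy above the complex of the two partners at M06-2X/def2-TZVP//B3LYP-D3(BJ)/def2-SVP in the gas phase that comes to 22.5 kcal/mol. The reference level yields a barrier in electronic energy above the complex of the two partners at ωB97M-V/def2-TZVP//B3LYP-D3(BJ)/def2-SVP in the gas phase that comes to 19.6 kcal/mol. Set against that value, the blind forecast of 12.5 kcal/mol for the barrier in electronic energy above the complex of the two partners at ωB97M-V/def2-TZVP//B3LYP-D3(BJ)/def2-SVP in the gas phase lies 7.1 kcal/mol under the calculated value.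

How far have the bonds come at the saddle point? The path as a whole ends with a -46.2 kcal/mol reaction energy in electronic energy between the minima at the two ends of the path at ωB97M-V/def2-TZVP//B3LYP-D3(BJ)/def2-SVP in the gas phase. By the bond orders, the two forming bonds have made 25% of their change in bond order on average at the transition state. Concerning the place of the saddle point on the path, the blind forecast that the transition state would be early holds: the transition state is early.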